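`C=[C:8](C/[C:7](N)=[CH:5]/N)[OH:3]`

Look first at the groups on the reacting atoms, and you find a hydroxyl group on C8 and an amino group on each of C7 and C5 in this reaction: `C=[C:8](C/[C:7](N)=[CH:5]/N)[OH:3]>>C=[C:8]1C[C:7]1(N)[CH:5](N)[OH:3]`.

In this step, as in every member of its class, a carbon-carbon bond forms, a carbon-oxygen bond forms, a carbon-oxygen bond breaks and a carbon-carbon double bond becomes a single bond; the members are steps that start from one molecule, all from a public data set and recomputed here. The sorting looks at the changing bonds and at which of them share an atom, at nothing beyond in the molecule; the members hold up to 10 non-hydrogen atoms.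

What links these atoms in the reactant? C8 carries a terminal methylene through its double bond, and a methylene group bridges C8 and C7. C7 is doubly bonded to C5, and C5 also bears a hydrogen.

Which bonds change? C8-C7 forms, joining the two carbons on either side of the bridging methylene. The carbon-oxygen bond C8-O3 breaks, and C5-O3 forms as a new bond. C7-C5 drops to a single bond. At the saddle point the reacting atoms C8, C7, C5 and O3 form a ring of four atoms.

And what do you have in the product? It has a three-membered ring of C8, C7 and the bridging methylene carbon. C8 now bears no oxygen. C7 bears an amino group and C5 as a side carbon, and C5 bears an amino group, the hydroxyl group through O3, and a hydrogen.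

On geometries from B3LYP-D3(BJ)/def2-SVP throughout: electronic energies in the gas phase, with barriers from the minimum at the reactant end of the path. At M06-2X/def2-TZVP this step's barrier is 83.8 kcal/mol, at ωB97M-V/def2-TZVP 81.4 kcal/mol: a move by -2.4 kcal/mol. That move has a median of -2.7 kcal/mol in its class (125 steps computed alike) and runs from -3.8 kcal/mol to -1.8 kcal/mol in eight of ten: this step lies inside that span. To estimate the barrier at ωB97M-V/def2-TZVP of a next step computed alike, take its barrier at M06-2X/def2-TZVP, add the median of the class and keep 1.1 kcal/mol as allowance; eight of ten or more of the counted steps lay inside. With nothing added this step's barriers at M06-2X/def2-TZVP and at ωB97M-V/def2-TZVP lie 2.4 kcal/mol apart; the sum with the median, 81.1 kcal/mol, is 0.3 kcal/mol off, within the allowance. This step is one of the 125 steps counted.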